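Student: How does the amine hydrogen get across to the far carbon when this molecule splits, and how high is the climb?

Let us start with what is drawn. The reactant is `C=[C:5](/[C:2](O)=[CH:6]\N)[CH2:3][NH2:8]`. C5 is an alkene carbon that carries a terminal methylene group, the aminomethyl arm made of C3 and N8, and the carbon C2. C2 bears a hydroxyl group and is doubly bonded to C6, and C6 bears an amino group. H8 sits on N8. The products are `[NH:8]=[CH2:3]` and `C=[C:5]=[C:2](O)[CH2:6]N`. Comparing the two sides tells us what must happen. C6-H8 forms. N8-H8 breaks, and C3-C5 breaks as well. C3-N8 rises to a double bond, C2-C5 rises to a double bond, and C2-C6 drops to a single bond. The reacting atoms H8, N8, C3, C5, C2 and C6 form a ring of six atoms at the transition state.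

A forecaster who saw only the structures tried to answer your question without any calculation. The forecaster reasoned that all the bond changes are coupled through one cyclic array of electrons, so it expected a single transition state and a path in one stage. The forecaster thought that C6 would be a good acceptor for the hydrogen, given the amino group on it and the hydroxyl group next door, though it was probably mistaken about the amino group, which pushes electron density onto C2 rather than C6. It reasoned that the bond from nitrogen to hydrogen should be the easier one to break, and that the carbon-carbon bond would give way only once the new cumulated double bonds could form. The forecaster concluded that N8-H8 would change before C3-C5. The forecaster judged that the fragments would be costly to make, so the transition state should be late. For the barrier it expected a high value that the acceptor carbon would relieve only in part.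

Now we walk along the path. Two conventions come before anything else: bond orders are Wiberg bond orders in the IAO basis, and unless something else is named, an energy here is an electronic energy at B3LYP-D3(BJ)/def2-SVP in the gas phase, and a barrier is counted from the minimum at the reactant end of the path.

Look at the three sigma bonds on the reactant side of the summit: at 25% of the stretch of the path in which the bonds change the electronic energy at B3LYP-D3(BJ)/def2-SVP in the gas phase is 40.6 kcal/mol above the minimum at the reactant end of the path, with C6-H8 at 1.76 Å (bond order 0.09), N8-H8 at 1.03 Å (0.82), C3-C5 at 1.91 Å (0.77).

Next, where is the top? The calculation places it plainly: the transition state lies at 51% of the stretch of the path in which the bonds change. On the position of the summit, the blind forecast that the transition state would be late holds: judged by how far the bond changes have come, the transition state is late.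

How high is it? The path's own top corresponds to a barrier in electronic energy above the minimum at the reactant end of the path at B3LYP-D3(BJ)/def2-SVP in the gas phase that comes to 61.1 kcal/mol. A single-point energy on the same geometries yields a barrier in electronic energy above the minimum at the reactant end of the path at ωB97M-V/def2-TZVP//B3LYP-D3(BJ)/def2-SVP in the gas phase that comes to 64.8 kcal/mol. The blind forecast of 42.0 kcal/mol for the barrier in electronic energy above the minimum at the reactant end of the path at B3LYP-D3(BJ)/def2-SVP in the gas phase came out 19.1 kcal/mol too low.

Do the bonds go one after the other? For the hydrogen's old bond, N8-H8 is half changed at 46% of the stretch of the path in which the bonds change, and for the carbon-carbon bond, C3-C5 is half changed at 47% of that stretch. As to the sequence, the blind forecast that N8-H8 would change before C3-C5 along the path stays open: the calculation does not settle it.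

What about the number of stages? The forecast that the path would run in one stage holds: the path runs in one stage.

Finally, look at the same three bonds at the product end, where the two fragments are taking leave of each other: at 100% of the stretch of the path in which the bonds change the electronic energy at B3LYP-D3(BJ)/def2-SVP in the gas phase is 47.6 kcal/mol above the minimum at the reactant end of the path, with C6-H8 at 1.11 Å (bond order 0.87), N8-H8 at 1.99 Å (0.05), C3-C5 at 2.50 Å (0.07).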